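In `C=[C:8](C)[C:7](=O)[C@@H:4](C)[C:3](=O)O>>C[CH:4]=[C:7]=O.C=[C:8](C)[C:3](=O)O`, the ketone carbon C7 stands between two substituted carbons: C8, which carries a methyl group and a methylene end by a double bond, and C4, which carries a methyl group, one hydrogen and the carboxyl carbon C3. Sorted by what happens to the bonds, this step stands with steps that start from one molecule, from two public data sets, recomputed at one level, in which likewise a carbon-carbon bond forms, two carbon-carbon bonds break and a carbon-carbon single bond becomes a double bond. The class takes in which changing bonds share an atom and leaves out all else in a structure; in size the members go up to 10 non-hydrogen atoms. The reactant `C=[C:8](C)[C:7](=O)[C@@H:4](C)[C:3](=O)O` is an open-chain beta-keto acid with one carbon-carbon double bond, and C4 is the one stereocentre in its drawing. Carbon C3 bears the two oxygens of the acid, one by a double bond and one as a hydroxyl group, and C7 bears the ketone oxygen. C4-C3 breaks, which parts the carboxyl group from C4. C7-C8 breaks, which parts the ketone carbon from the alkene carbon. C3-C8 forms between the carboxyl carbon and the alkene carbon. C4-C7 rises to a double bond. These four bonds are the edges of the ring of four atoms, C3, C4, C7 and C8, that the reacting atoms form at the saddle point. One molecule gives two, with no formal charge on either side. New in methylketene, `C[CH:4]=[C:7]=O`, is the pair of adjacent double bonds at C7, which now bears C4 and the oxygen alone, while C4 bears one hydrogen, a methyl group and that double bond, and is no stereocentre. New in methacrylic acid, `C=[C:8](C)[C:3](=O)O`, is the carboxyl group on C8, which bears it beside a methyl group and the methylene end. Measured from the minimum at the reactant end of the path, the two barriers share one level, B3LYP-D3(BJ)/def2-SVP, which also gave geometries and harmonic frequencies; the gas counts as ideal, 1 atm, 298.15 K; in this class one molecule passes through the saddle point. The Gibbs free energy of activation is the electronic barrier plus the changes in zero-point energy and thermal enthalpy, plus the entropy term, which is minus the temperature times the change in entropy. This step's barrier: 88.4 kcal/mol in electronic energy, 85.3 kcal/mol in free energy; the correction is -3.1 kcal/mol. Four in five of 406 counted steps of the class show a correction from -3.5 kcal/mol to -1.0 kcal/mol, median -2.1 kcal/mol; this step's correction lies inside that range. An estimate for a further step of the class: its electronic barrier with 2.1 kcal/mol taken off, give or take 1.4 kcal/mol; at least four counted steps in five bear that out. For this step the median correction gives 86.3 kcal/mol, the computed barrier 85.3 kcal/mol: a gap of 1.0 kcal/mol, inside the margin.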